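`C=[C:5](/[N:3]=[CH:1]\[CH:4]=[CH2:7])[OH:2]`

Two bonds carry the step: C7-O2 forms and C5-O2 breaks. In the reactant `C=[C:5](/[N:3]=[CH:1]\[CH:4]=[CH2:7])[OH:2]` the hydroxyl oxygen O2 stands on C5, and C5 is joined through N3, C1 and C4 to the terminal methylene carbon C7. In the product `C=[C:5]=[N:3]/[CH:1]=[CH:4]\[CH2:7][OH:2]` the same oxygen stands on C7. The hydroxyl group thus passes from one end of a five-atom chain to the other, and the multiple bonds between the two ends change places. C4-C7 drops to a single bond. C1-C4 rises to a double bond. C1-N3 drops to a single bond. C5-N3 rises to a double bond, so that C5 in the product holds two double bonds, one to N3 and one to its own methylene group. At the saddle point the reacting atoms O2, C5, N3, C1, C4 and C7 form a ring of six atoms.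

The saddle point and the minima on both sides of it were optimised at B3LYP-D3(BJ)/def2-SVP; every other level enters as a single point on those structures. What is open is a matter of energy. How high is the climb to the saddle point? By how much does that height move when the level is exchanged while the structures are kept? For everything that comes next, the level is B3LYP-D3(BJ)/def2-SVP in the gas phase and the energies are given in electronic energy, unless something else is named; a barrier is counted from the minimum at the reactant end of the path.

The shifts are taken up in the order of the level names. The dispersion-free partner of the geometry's own level is the nearest in name: set against B3LYP-D3(BJ)/def2-SVP, B3LYP/def2-SVP//B3LYP-D3(BJ)/def2-SVP moves the barrier, counted from the minimum at the reactant end of the path, by 0.4 kcal/mol, which counts as about the same, both in electronic energy in the gas phase. Next comes a level that differs in both parts of its name: set against B3LYP-D3(BJ)/def2-SVP, M06-2X/def2-TZVP//B3LYP-D3(BJ)/def2-SVP raises the barrier, counted from the minimum at the reactant end of the path, by 1.2 kcal/mol, both in electronic energy in the gas phase. The remaining level has the same second part as the one just named: set against B3LYP-D3(BJ)/def2-SVP, ωB97M-V/def2-TZVP//B3LYP-D3(BJ)/def2-SVP moves the barrier, counted from the minimum at the reactant end of the path, by 0.3 kcal/mol, which counts as about the same, both in electronic energy in the gas phase.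

With the shifts in hand, the heights themselves can be set out in the same order. Keeping the structures of the saddle point and of the minima on both sides as B3LYP-D3(BJ)/def2-SVP gave them, the barrier in electronic energy above the minimum at the reactant end of the path in the gas phase is 36.9 kcal/mol at B3LYP-D3(BJ)/def2-SVP, 37.3 kcal/mol at B3LYP/def2-SVP, 38.2 kcal/mol at M06-2X/def2-TZVP and 37.2 kcal/mol at ωB97M-V/def2-TZVP.

There remains the question of where the product minimum lies relative to the reactant minimum. For the geometry's own level the calculation finds an 11.4 kcal/mol reaction energy in electronic energy between the minima at the two ends of the path at B3LYP-D3(BJ)/def2-SVP in the gas phase. Its dispersion-free partner yields a 10.8 kcal/mol reaction energy in electronic energy between the minima at the two ends of the path at B3LYP/def2-SVP//B3LYP-D3(BJ)/def2-SVP in the gas phase. The third level in the sequence returns an 8.7 kcal/mol reaction energy in electronic energy between the minima at the two ends of the path at M06-2X/def2-TZVP//B3LYP-D3(BJ)/def2-SVP in the gas phase. The series closes with a 9.3 kcal/mol reaction energy in electronic energy between the minima at the two ends of the path at ωB97M-V/def2-TZVP//B3LYP-D3(BJ)/def2-SVP in the gas phase.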